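I begin at the reactant end. Two separate molecules, and every bond is still as drawn on the left. The reaction is `C=C[C:3]#[N+:2][O-:5].C[C:4](C1CC1)=[S:8]>>C=C[C:3]1=[N:2][O:5][C@@:4](C)(C2CC2)[S:8]1`. The step drawn here, read from left to right, is a 1,3-dipolar cycloaddition of a nitrile oxide to a thiocarbonyl group.

I take `C=C[C:3]#[N+:2][O-:5]` and read it atom by atom. C3 carries the vinyl group and is triply bonded to N2. N2 carries the positive formal charge. O5 is bonded to N2 and carries the negative one. That gives me a chain of three atoms: C3, N2, O5.

Now `C[C:4](=[S:8])C1CC1`. C4 carries a methyl group and a cyclopropyl group, and it is double-bonded to S8. That gives me a pair of atoms: C4 and S8.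

Three atoms and two atoms, joined at both ends, so a ring closes. The product `C=C[C:3]1=[N:2][O:5][C@@:4](C)(C2CC2)[S:8]1` holds a five-membered ring. I walk round it: C3, N2, O5, C4, S8, and back to C3. Two bonds form, C3-S8 and O5-C4. C3-N2 drops to a double bond. S8-C4 drops to a single bond. The vinyl group stays on C3, outside the new ring. The methyl and cyclopropyl groups stay on C4. C4 ends up with four different neighbours, and the drawing gives it one configuration. N2 and O5 carry no formal charge in the product.

That settles the structures. I fix my conventions now. Here, energies are given in electronic energy at B3LYP-D3(BJ)/def2-SVP in the gas phase, unless something else is named, and a barrier is counted from the complex of the two partners. Also, bond orders are Wiberg bond orders in the IAO basis and charges are IAO charges. Along the path the bonds change in one stage.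

Where does the transition state lie? The transition state lies at 34% of the stretch of the path in which the bonds change.

How high does it stand? The climb comes out as a 9.3 kcal/mol barrier in electronic energy above the complex of the two partners at B3LYP-D3(BJ)/def2-SVP in the gas phase. Right beside it I put an 11.1 kcal/mol barrier in electronic energy above the complex of the two partners at ωB97M-V/def2-TZVP//B3LYP-D3(BJ)/def2-SVP in the gas phase.

How far have the two forming bonds come at that saddle point? The two forming bonds have made 25% of their change in bond order at the transition state, on average: by that measure (under 40% early, over 60% late) it is early; where it lies on the way, in per cent of the stretch, is another measure.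

Beyond the transition state I look at C3-S8 and O5-C4 again. At 51% of the stretch of the path in which the bonds change the electronic energy at B3LYP-D3(BJ)/def2-SVP in the gas phase is 6.4 kcal/mol above the complex of the two partners, with C3-S8 at 2.27 Å (bond order 0.52), O5-C4 at 2.16 Å (0.35).

I stay with the same pair of atoms on each side, S8 on C3 and O5 on C4. At 98% of that stretch the energy is -24.7 kcal/mol, with C3-S8 at 1.85 Å (bond order 0.97), O5-C4 at 1.56 Å (0.83). The point at 98% of that stretch is not the path's end: its energy stands 4.0 kcal/mol above the minimum at the product end of the path. The calculation gives a reaction energy of -28.7 kcal/mol in electronic energy between the minima at the two ends of the path at B3LYP-D3(BJ)/def2-SVP in the gas phase. This step's reaction energy is better taken from ωB97M-V/def2-TZVP, which on the same geometries gives -38.8 kcal/mol.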